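What could the forecaster see? The structures, the bonds that change, the level and the medium. What could it not see? Any number of the calculation: an energy, a length at the saddle point, a bond order. Start with what it saw. The step in question is `COC(=O)[C@@:1]12C[C@@H](C)[C@@H:9]([CH:2]=[CH:4]1)[O:3][C:8]2=O>>COC(=O)[C:1]1=[CH:4][CH:2]=[CH:9][C@H](C)C1.O=[C:8]=[O:3]`. The step drawn here, read from left to right, is a retro-Diels-Alder loss of carbon dioxide from the bicyclic adduct of a 2-pyrone and an alkene.

Read from the drawing, C1 carries the ester group and is joined to C8, the carbonyl carbon of the lactone bridge, and to C4. C9 carries O3 and is joined to C2, and C2 and C4 share the ring double bond. C1-C8 breaks and C9-O3 breaks. C1-C4 rises to a double bond and C2-C9 rises to a double bond, while C4-C2 drops to a single bond. O3-C8 rises to a double bond in the carbon dioxide that leaves. Three things have to be settled: how high the barrier is, how long the two breaking bonds are at the saddle point, and where the transition state stands on the path.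

What can the structures alone offer? The forecaster reasoned that partial radical or negative character at C1 would spread into the ester and the alkene as C1-C8 stretched. It reasoned that positive or allylic character at C9 would be stabilized only by the alkene. The forecaster concluded that C1-C8 would be considerably longer than C9-O3 at the transition state. The forecaster reasoned that conjugation to the ester would put the product diene much lower in energy than the lactone. The forecaster inferred a figure for the barrier from that. The forecaster concluded that one bond well stretched and the other beginning to lengthen would make the transition state central.

Now the numbers, and the height of the climb needs a convention. Here, unless something else is named, barriers are counted from the reactant at its lowest located minimum and given in electronic energy, in the gas phase, at ωB97M-V/def2-TZVP//B3LYP-D3(BJ)/def2-SVP. The calculation gives a 35.8 kcal/mol barrier at ωB97M-V/def2-TZVP//B3LYP-D3(BJ)/def2-SVP in the gas phase, in electronic energy, above the reactant at its lowest located minimum. The blind forecast of 29.0 kcal/mol for the barrier in electronic energy above the reactant at its lowest located minimum at ωB97M-V/def2-TZVP//B3LYP-D3(BJ)/def2-SVP in the gas phase lies 6.8 kcal/mol under the calculated value.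

What do the two breaking bonds look like at that point? The path opens with a C1-C8 distance of 1.54 Å at the reactant end of the path and reaches a C1-C8 distance of 1.85 Å at the transition state. The forecast of 2.30 Å for C1-C8 is 0.45 Å longer than the calculated value. The carbon-oxygen bond has its own pair of values, a C9-O3 distance of 1.45 Å at the reactant end of the path and a C9-O3 distance of 2.13 Å at the transition state. The forecast of 1.95 Å for C9-O3 is 0.18 Å shorter than the calculated value.

How far has each bond really gone? Bond orders come next. The charges are IAO charges and the bond orders are of Wiberg's kind, in the IAO basis, at B3LYP-D3(BJ)/def2-SVP. The optimised saddle point has a C1-C8 bond order of 0.53 at the transition state and a C9-O3 bond order of 0.29. Around the ring it has a C1-C4 bond order of 1.24, a C2-C9 bond order of 1.40 and a C4-C2 bond order of 1.48. The bridge has an O3-C8 bond order of 1.52.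

What happens on the atoms of the departing carbon dioxide? The path runs from -0.33 e on O3 at the reactant end of the path to -0.43 e on O3 at the transition state, and from 0.52 e on C8 at the reactant end of the path to 0.53 e on C8 at the transition state.

That leaves the question of position, which needs the progress of each bond. C1-C8 has covered 41% of the way to its product bond order, and C9-O3 has covered 68% of the way to its product bond order. C9-O3 is further along than C1-C8 at the transition state. Along the path the bonds change in one stage, and along the path C9-O3 changes before C1-C8. The calculation assigns the step a synchronicity of 0.75 at the transition state. On average the two breaking bonds stand at 55% of their change in bond order at the transition state. The blind forecast that the transition state would be central holds: this is a central transition state.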